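`CO[B:4](OC)[CH2:5][CH:6]=[CH2:8].CC[CH:2]=[O:3]`

Groups at the reacting atoms: B4 carries two methoxy groups and a three-carbon chain through C5, and C2 is an aldehyde carbon with an ethyl group and one hydrogen. The step as drawn: `CO[B:4](OC)[CH2:5][CH:6]=[CH2:8].CC[CH:2]=[O:3]>>CC[C@@H:2]([CH2:8][CH:6]=[CH2:5])[O:3][B:4](OC)OC`. The step drawn here, read from left to right, is an allylboration of an aldehyde. Left side, two molecules. In the boron compound, C5 is a methylene joined to B4, C6 is a methine, and C8 is the terminal methylene, with the double bond between C6 and C8. The partner is propanal, with its double bond between C2 and O3. Right side, one molecule: `[CH2:5]=[CH:6][CH2:8][C@H:2](CC)[O:3][B:4](OC)OC`. Two bonds are new there: C8-C2 forms and B4-O3 forms. C5-B4 breaks. C8-C6 drops to a single bond, O3-C2 drops to a single bond, and C6-C5 rises to a double bond. In the product, C2 is a stereocentre as drawn, carrying the ethyl group, the hydrogen, O3 and the chain through C8, and that chain ends in C5, now a terminal methylene. B4 now holds three oxygens: O3 and the two methoxy oxygens.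

The two levels differ in how the energy is computed, not in the structures: the geometries are those of B3LYP-D3(BJ)/def2-SVP; a reaction energy is the difference between the separate, relaxed molecules of the two sides; the comparison is of electronic energies in the gas phase. From B3LYP/def2-SVP to B3LYP-D3(BJ)/def2-SVP this step's reaction energy goes from -39.8 kcal/mol to -45.4 kcal/mol; that is a shift of -5.6 kcal/mol. For this class (98 counted steps), shifts run from -7.0 kcal/mol to -4.7 kcal/mol in eight cases of ten, with a median of -5.9 kcal/mol; this step, one of those counted, lies inside that span. Given a further step of the class, the reaction energy at B3LYP-D3(BJ)/def2-SVP is estimated as the one at B3LYP/def2-SVP less 5.9 kcal/mol; 1.2 kcal/mol is the margin, that span's farthest reach from its median; it is the shift's spread that the margin measures: how near either level comes to the true value is another matter. On this step: -39.8 kcal/mol less 5.9 kcal/mol gives -45.7 kcal/mol, where B3LYP-D3(BJ)/def2-SVP gives -45.4 kcal/mol; the difference, 0.3 kcal/mol, is inside the margin.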